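How high is the barrier of the step we have on the board? Let us write it out as drawn: `[C@@H]1(C[C@@H](C=C2CCC(=O)[C@H]([C@@H](C)[CH:2]=[O:9])[C@]12C)O)C.c1ccc(cc1)N1[C:7]N2CCCC2=N1.CO>>C[C@@H]1[C@]2(C)C(=C[C@H](C1)O)CCC([C@@H]2[C@@H](C)[C@@H:2]([O-:9])[c:7]1[n+](nc2n1CCC2)-c1ccccc1)=O.CO`. The step is an addition of an N-heterocyclic carbene to an aldehyde, with methanol beside the oxygen.

We read the left side slowly. In the substrate, C2 is the aldehyde carbon, double-bonded to O9 and carrying one hydrogen. The carbon next to C2 bears a methyl group and a ring that holds a ketone. In the phenyltriazolylidene, C7 has two nitrogen neighbours, one of them bearing the phenyl group, and no hydrogen. The methanol is drawn the same on both sides. On the right, C2 and C7 are bonded, O9 bears a negative charge and the nitrogen with the phenyl group a positive one. So C2-C7 forms, and C2-O9 drops to a single bond.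

Two questions come before any energy. How far apart are C2 and C7 at the saddle? And how much of the double bond between C2 and O9 remains there? For our reading of the bonds, the bond orders are of Wiberg's kind, from GFN2-xTB. We find C2-C7 measuring 2.05 Å in the transition structure, alongside a bond order of 0.40 for C2-C7. For the carbon-oxygen bond we read a bond order of 1.53 for C2-O9. As a yardstick we take C2-C7 at 1.52 Å at the product end of the path.

Now to our opening question. The origin of both geometries and energies is OrbMol v2, a neural network potential. The potential was built to copy ωB97M-V with def2-TZVPD. Electronic energies were corrected by a small network trained on similar steps at the potential's target DFT level. Energies are gas-phase free energy (low modes treated after Grimme, 298 K, 1 atm), counted from the minimum on the reactant side; at the reactant end the molecules form one complex. The step on our board has a 10.8 kcal/mol barrier. And where does it come out on the other side? The calculation arrives at a reaction energy of -1.8 kcal/mol, from one end of the path to the other, where the products lie together as one complex. Only one starting arrangement and conformer of the partners was followed. Not drawn is a hydrogen bond at all three points, from a hydroxyl hydrogen of the methanol to O9. Not drawn is a hydrogen bond at all three points, from a hydroxyl hydrogen to O9. The thermal terms stem from the uncorrected potential.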